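Student: In `C[S:2][O:1][C@H:4](c1c(F)c(F)c(F)c(F)c1F)[C:7]#[CH:3]>>C[S@@:2]([CH:3]=[C:7]=[CH:4]c1c(F)c(F)c(F)c(F)c1F)=[O:1]`, which bonds change between which atoms, and how high is the barrier of the step?

Tutor: Begin with the ring of atoms in which the bonds change: at the saddle point, the reacting atoms O1, S2, C3, C7 and C4 form a ring of five atoms. As drawn, from left to right, this step is a [2,3]-sigmatropic rearrangement of a propargylic sulfenate to an allenyl sulfoxide.

Let us read the reactant, `[CH:3]#[C:7][C@H:4]([O:1][S:2]C)c1c(F)c(F)c(F)c(F)c1F`, along that chain of atoms. S2 carries a methyl group and is joined by a single bond to O1. O1 is joined by a single bond to C4. C4 carries one hydrogen, a pentafluorophenyl group and C7, and it is the drawn stereocentre of the reactant. C7 and C3 make up the alkyne, and C3, at its open end, carries one hydrogen. The methyl group and the pentafluorophenyl group hold none of the reacting atoms, and each stays on its own atom as drawn.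

Now take the changes one at a time. S2 and C3 have no bond between them in the reactant, and C3-S2 forms. C4-O1 breaks, which leaves O1 bonded to S2 alone. O1-S2 rises to a double bond. C7-C4 rises to a double bond as well. C3-C7 is a triple bond as drawn in the reactant and a double bond as drawn in the product. That makes one bond formed, one broken and three changed in order.

The product, `C[S@:2](=[O:1])[CH:3]=[C:7]=[CH:4]c1c(F)c(F)c(F)c(F)c1F`, is new in two places: C3, C7 and C4 make up an allene, and S2 is the drawn stereocentre, bearing the methyl group, O1 and C3.

In this class one molecule passes through the saddle point; level, geometries and harmonic frequencies: B3LYP-D3(BJ)/def2-SVP, gas phase; both barriers count from the reactant at its lowest located minimum. Added here is the change in zero-point energy, the energy that a molecule's vibrations keep even at absolute zero. A correction of -1.2 kcal/mol leads from 15.7 kcal/mol in electronic energy to 14.5 kcal/mol with zero-point energy. 66 reactions of the class are counted: their median correction is -1.5 kcal/mol, and four of five run from -1.8 kcal/mol to -1.3 kcal/mol. A margin of 0.3 kcal/mol around the electronic barrier less 1.5 kcal/mol took in at least four in five of these reactions: keep it for a further reaction. Here: 14.2 kcal/mol with the median correction, 14.5 kcal/mol by the calculation: 0.3 kcal/mol apart, inside the margin.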